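`C[S@+:3]([CH2-:6])[CH2:7][CH2:8]c1ccc(C#N)cc1`

We have to make H8-C6 and to break H8-C8 and C7-S3 in `C[S@+:3]([CH2-:6])[CH2:7][CH2:8]c1ccc(C#N)cc1>>C[S:3][CH3:6].N#Cc1ccc([CH:8]=[CH2:7])cc1`. Let us read the left side from the board. S3 carries a positive charge and three carbons: a methyl group, C6 and C7. C6 is a methylene end with a formal negative charge, bonded directly to that positive sulfur. C7 is joined to C8, and C8 holds H8 and a benzene ring with a cyano group para to it.

Now the right side. The former H8 stands on C6, and that carbon is a methyl group of the sulfide `CSC`. Both formal charges are gone. C7 and C8 end up in the alkene `[CH2:7]=[CH:8]c1ccc(C#N)cc1`. C8-C7 rises to a double bond.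

The step drawn here, read from left to right, is an alpha',beta elimination of a free sulfonium ylide over five centres, the ylide carbon taking the beta hydrogen, giving an alkene and a sulfide.

We locate the saddle point and the minima on both sides by optimising at B3LYP-D3(BJ)/def2-SVP in the gas phase. Every other level on our board is a single point on those optimised structures. How high is the barrier at the geometry's own level? What do the other levels give for this saddle point? How far does each of them lie from that first value?

What follows is electronic energy at B3LYP-D3(BJ)/def2-SVP in the gas phase wherever nothing else is named, with each barrier counted from the reactant at its lowest located minimum. The climb comes out as an 8.5 kcal/mol barrier in electronic energy above the reactant at its lowest located minimum at B3LYP-D3(BJ)/def2-SVP in the gas phase. Keeping those structures, we write next a 14.8 kcal/mol barrier in electronic energy above the reactant at its lowest located minimum at M06-2X/def2-TZVP//B3LYP-D3(BJ)/def2-SVP in the gas phase. Beneath it stands a 15.8 kcal/mol barrier in electronic energy above the reactant at its lowest located minimum at ωB97M-V/def2-TZVP//B3LYP-D3(BJ)/def2-SVP in the gas phase. The remaining line holds a 12.1 kcal/mol barrier in electronic energy above the reactant at its lowest located minimum at ωB97X-D/6-311+G(d,p)//B3LYP-D3(BJ)/def2-SVP in the gas phase.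

Now the two ends of the step, leaving the saddle point aside. The ylide stands alone on the left, and the sulfide and the alkene are separate molecules on the right. We start with a reaction energy in electronic energy between the separate, relaxed molecules of the two sides at B3LYP-D3(BJ)/def2-SVP in the gas phase that comes to -32.5 kcal/mol. The next entry is a reaction energy in electronic energy between the separate, relaxed molecules of the two sides at M06-2X/def2-TZVP//B3LYP-D3(BJ)/def2-SVP in the gas phase that comes to -29.5 kcal/mol. Then comes a reaction energy in electronic energy between the separate, relaxed molecules of the two sides at ωB97M-V/def2-TZVP//B3LYP-D3(BJ)/def2-SVP in the gas phase that comes to -28.1 kcal/mol. The list closes with a reaction energy in electronic energy between the separate, relaxed molecules of the two sides at ωB97X-D/6-311+G(d,p)//B3LYP-D3(BJ)/def2-SVP in the gas phase that comes to -33.3 kcal/mol.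

Back to the barrier, and to the line we started from. We go through the levels in the order we have used all along. In electronic energy in the gas phase, the change from B3LYP-D3(BJ)/def2-SVP to M06-2X/def2-TZVP//B3LYP-D3(BJ)/def2-SVP raises the barrier, counted from the reactant at its lowest located minimum, by 6.3 kcal/mol. Next on the board, in electronic energy in the gas phase, the change from B3LYP-D3(BJ)/def2-SVP to ωB97M-V/def2-TZVP//B3LYP-D3(BJ)/def2-SVP raises the barrier, counted from the reactant at its lowest located minimum, by 7.3 kcal/mol. To close, in electronic energy in the gas phase, the change from B3LYP-D3(BJ)/def2-SVP to ωB97X-D/6-311+G(d,p)//B3LYP-D3(BJ)/def2-SVP raises the barrier, counted from the reactant at its lowest located minimum, by 3.6 kcal/mol.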